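The reaction `CC(=O)[C:8](C)=[N+:3]=[N-:5].C/[N:7]=[CH:1]/CC(F)F>>CC(=O)[C@:8]1(C)[N:3]=[N:5][N:7](C)[C@@H:1]1CC(F)F` places a methyl group and a carbonyl group on C8, which is also bonded to N3, while the terminal N5 bears no substituent. On the other molecule, C1 carries one hydrogen and a methylene group that leads to a difluoromethyl end, and N7 carries a methyl group. The step drawn here, read from left to right, is a 1,3-dipolar cycloaddition of a diazo compound to an imine. Partner A is `CC(=O)[C:8](C)=[N+:3]=[N-:5]`, which bears N3, N5 and C8, and partner B is `C/[N:7]=[CH:1]/CC(F)F`, which bears C1 and N7.

Comparing the two sides of the drawing, two bonds form, C8-C1 and N5-N7, and a ring of five atoms results. C8-N3 drops to a single bond, and C1-N7 drops to a single bond. N3 and N5 are drawn with a double bond on both sides, and their formal charges are gone in the product. How long are the new bonds at the transition state, and how far has each come? Does the path pass through an intermediate? Which partner gives electrons?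

By bond order is meant the Wiberg bond order in the IAO basis, by charge the IAO charge, at B3LYP-D3(BJ)/def2-SVP. The optimised saddle point has C8-C1 at 2.08 Å and N5-N7 at 2.06 Å at the transition state. For the new bonds there, the bond order of C8-C1 at the transition state, 0.46, is larger than that of N5-N7, 0.39. The bonds already present in the partners carry a C8-N3 bond order of 1.12 at the transition state, a C1-N7 bond order of 1.45 and an N3-N5 bond order of 2.29. The two forming bonds have made 41% of their change in bond order on average; this is a central transition state. As for the course of the reaction, the path runs in one stage.

Turning to the flow of electrons, in the calculation partner A has given up 0.11 e of charge at the transition state, and partner B has taken up 0.11 e of charge at the transition state. On partner A, the atom that takes the new carbon-carbon bond appears as C8 with a charge of -0.10 e at the reactant end of the path and C8 with a charge of -0.01 e at the transition state. Its other end, the atom that takes the new nitrogen-nitrogen bond, appears as N5 with a charge of -0.11 e at the reactant end of the path and N5 with a charge of -0.01 e at the transition state. On the frontier orbitals, the gap from the HOMO of partner B to the LUMO of partner A at B3LYP-D3(BJ)/def2-SVP, 5.2 eV, is smaller than the gap from the HOMO of partner A to the LUMO of partner B at B3LYP-D3(BJ)/def2-SVP, 6.0 eV.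

How high is the climb to this saddle point? For the energies, here the level is PBE0-D3(BJ)/def2-SVP//B3LYP-D3(BJ)/def2-SVP in the gas phase, energies are told in electronic energy and a barrier is measured from the complex of the two partners, save where something else is named. The calculation finds a barrier that comes to 26.5 kcal/mol in electronic energy above the complex of the two partners at PBE0-D3(BJ)/def2-SVP//B3LYP-D3(BJ)/def2-SVP in the gas phase. What does it cost to bend each partner into its shape at the saddle point? The electronic distortion energy of partner A at B3LYP-D3(BJ)/def2-SVP in the gas phase, 29.2 kcal/mol, is larger than that of partner B, 13.5 kcal/mol. Against that cost stands an electronic interaction energy of -23.3 kcal/mol between the two distorted partners at the transition state at B3LYP-D3(BJ)/def2-SVP in the gas phase. Where does the step end? The path closes with a reaction energy that comes to -17.7 kcal/mol in electronic energy between the minima at the two ends of the path at PBE0-D3(BJ)/def2-SVP//B3LYP-D3(BJ)/def2-SVP in the gas phase.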